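On seeing the two structures, the forecaster thought of a ring closure in which a three-atom unit adds across a triple bond. The drawn molecules are easy to read. Partner A is `C[N-:4][N+:6]#[C:9]C(F)(F)F`, which bears N4, N6 and C9, and partner B is `[CH:1]#[C:2]CC`, which bears C1 and C2. In partner A the chain runs from a methyl group through N4 and N6 to C9, and C9 carries the trifluoromethyl group; N4 is drawn with the negative formal charge and N6 with the positive one. In partner B the ethyl group stands on C2, and C1 is the end of the alkyne that carries a hydrogen. In the product `CC[c:2]1[cH:1][n:4](C)[n:6][c:9]1C(F)(F)F` all five labelled atoms lie in one five-membered ring. To get there, C9-C2 forms and N4-C1 forms, and no bond is marked as breaking.

The forecaster reasoned that both new bonds would be made in a single event, with the pi electrons of both molecules redistributed into the new ring. It reasoned that a step which makes bonds and breaks none should release a great deal of energy. The barrier, in the forecaster's view, would come from bending both molecules out of shape and from an orbital mismatch in this particular pairing of ends. The forecaster pictured C9 as the electron-seeking end of the three-atom unit, on account of the trifluoromethyl group, and it pictured N4 as the electron-giving end. On the alkyne it thought that the ethyl group would push density toward C1, so that C2 would be the poorer site for attack on C9. The forecaster judged the pairing asked about to be the less comfortable one, so it expected a barrier somewhat above that of the easiest additions of this kind. The forecaster also assumed that the carbon-carbon bond would run ahead of the nitrogen-carbon bond, so the C9-C2 distance should be the shorter of the two at the saddle point. Finally, the forecaster inferred that a large release of energy and a low climb should leave both new bonds long, and that the geometry should still look like the two starting molecules.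

Now to the calculation, beginning with the geometry. At the saddle point the reacting atoms form a ring of five atoms, and the path runs in one stage. The carbon-carbon contact comes first in the telling: the optimised structure has C9-C2 at 2.34 Å at the transition state. On this distance, the forecast of 2.22 Å for C9-C2 came out 0.12 Å too short, which counts as a hit. For scale, the finished ring has C9-C2 at 1.42 Å at the product end of the path. The other contact joins nitrogen to the hydrogen-bearing carbon of the alkyne, and the saddle point shows N4-C1 at 2.46 Å at the transition state. The forecast of 2.48 Å for N4-C1 came out 0.02 Å too long, which counts as a hit. The same bond ends as N4-C1 at 1.37 Å at the product end of the path.

Lengths say one thing, and the amount of bonding across those gaps is a separate question. A word on definitions is needed here: bond orders are Wiberg bond orders in the IAO basis and charges are IAO charges, at B3LYP-D3(BJ)/def2-SVP. By that count, C9-C2 stands at 17% of its change in bond order at the transition state, and N4-C1 stands at 14% of its change in bond order. Set side by side, the bond order of C9-C2 at the transition state, 0.22, and that of N4-C1, 0.18, are about the same. The triple bond of partner B can be asked about too, and it is found with a C2-C1 bond order of 2.64 at the transition state. As to where the saddle point lies along the way, the blind forecast that the transition state would be early holds: the transition state is early.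

What remains is the energy. The convention is this: what follows is electronic energy with zero-point energy at ωB97M-V/def2-TZVP on geometries from B3LYP-D3(BJ)/def2-SVP in the gas phase wherever nothing else is named, with each barrier counted from the separated molecules. The whole reaction has a reaction energy in electronic energy with zero-point energy between the separate, relaxed molecules of the two sides at ωB97M-V/def2-TZVP//B3LYP-D3(BJ)/def2-SVP in the gas phase that comes to -110.6 kcal/mol. The height of the climb depends on the functional used, and one of them returns a barrier of 4.8 kcal/mol in electronic energy with zero-point energy above the separated molecules at B3LYP-D3(BJ)/def2-SVP in the gas phase. Another returns a barrier of 11.2 kcal/mol in electronic energy with zero-point energy above the separated molecules at ωB97X-D/def2-TZVP//B3LYP-D3(BJ)/def2-SVP in the gas phase. The reference method yields a barrier of 9.6 kcal/mol in electronic energy with zero-point energy above the separated molecules at ωB97M-V/def2-TZVP//B3LYP-D3(BJ)/def2-SVP in the gas phase. Against that number, the blind forecast of 13.0 kcal/mol for the barrier in electronic energy with zero-point energy above the separated molecules at ωB97M-V/def2-TZVP//B3LYP-D3(BJ)/def2-SVP in the gas phase came out 3.4 kcal/mol too high.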